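What happens when these two molecules meet, and how high is the barrier for it?

Start with the groups on the reacting atoms, which come straight off the drawing: `C/[N:1]=[N+:8](\C)[N-:3]C.COC(=O)[CH:4]=[CH2:7]>>COC(=O)[C@@H:4]1[N:3](C)[N:8](C)[N:1](C)[CH2:7]1`. Each of the three nitrogens N1, N8 and N3 carries a methyl group. In this chain of three nitrogens, N8 stands in the middle with the formal plus charge, N3 stands at one end with the formal minus charge, and N1 stands at the other end, joined to N8 by a double bond. In the second molecule, C4 and C7 share a double bond. C4 carries one hydrogen and the ester group, and C7 is a methylene end.

Now count what has to change. The chain offers its two end atoms, N1 and N3, and the double bond offers its two carbons, C7 and C4. The product as drawn joins N1 to C7 and N3 to C4, so N1-C7 forms and N3-C4 forms. C7-C4 drops to a single bond, and N1-N8 drops to a single bond. The formal charges on N8 and N3 are gone in the product `COC(=O)[C@H:4]1[CH2:7][N:1](C)[N:8](C)[N:3]1C`, where N1, N8, N3, C4 and C7 make up a ring of five atoms. Each nitrogen keeps its methyl group there, and the ester group stays on C4.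

The saddle point of this step places the reacting atoms in a ring of five atoms, with an exo shape and with the ester carbonyl group s-trans to the C7-C4 double bond. How high does it stand?

Each number in a solvent rests on single points at the gas-phase geometries, in electronic energy at B3LYP-D3(BJ)/def2-SVP, and is set against the gas phase; the barrier is counted from the complex of the two partners; up to 0.5 kcal/mol counts as about the same. The calculation arrives at a barrier of 8.0 kcal/mol in the gas phase. In the conductor-like model acetonitrile lowers the barrier by 0.1 kcal/mol and toluene lowers it by 0.1 kcal/mol: both count as about the same as in the gas phase. In SMD acetonitrile lowers the barrier by 0.1 kcal/mol and toluene lowers it by 0.3 kcal/mol: both count as about the same as in the gas phase. For each solvent the two continuum models, the conductor-like one and SMD, give barriers within 0.5 kcal/mol of each other. By charge is meant the IAO charge. The labelled atoms are the three nitrogens N1, N8 and N3 and the two carbons C4 and C7 as drawn: N1-C7 forms, N3-C4 forms, N1-N8 drops to a single bond, C7-C4 drops to a single bond, and N8-N3 is drawn as a single bond on both sides. Signs aside, the labelled atoms bear 0.26 e less charge at the transition state than at the reactant end of the path. In every 100 steps computed alike whose labelled atoms bear over 0.10 e less charge, signs aside, at the transition state, acetonitrile in the conductor-like model lowers the barrier in 31, raises it in 33 and leaves it about the same in 36: this step belongs to the 36 with about the same barrier; in SMD acetonitrile leaves this step's barrier about the same.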